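`COC(OC)[CH2:9][CH2:3][N+:6](C)(C)[O-:7]`

You have three bonds to watch, H9-O7, H9-C9 and C3-N6, in the reaction `COC(OC)[CH2:9][CH2:3][N+:6](C)(C)[O-:7]>>COC(OC)[CH:9]=[CH2:3].C[N:6](C)[OH:7]`. The step drawn here, read from left to right, is a Cope elimination.

What is the reactant? It is an amine oxide: N6 carries a formal positive charge and is bonded to two methyl groups, to C3 and to O7, and O7 carries a formal negative charge. From N6 the chain runs through C3 to C9, and C9 is bonded to a carbon that bears two methoxy groups. C3 has two hydrogens; C9 has H9 and one further hydrogen. Where does H9 go? It passes from C9 to O7: H9-C9 breaks and H9-O7 forms. What happens at C3? C3-N6 breaks, and C9-C3 rises to a double bond. What do you get? You get two molecules, and neither carries a formal charge. One is the alkene `[CH2:3]=[CH:9]C(OC)OC`, with C3 as its methylene end. The other is the hydroxylamine `C[N:6](C)[OH:7]`, in which N6 keeps its two methyl groups and O7 now bears the former H9.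

The geometries are those optimised in the gas phase, and a solvent model enters by single-point energies on them; one level serves throughout, B3LYP-D3(BJ)/def2-SVP, and the energies are electronic; a barrier is counted from the reactant at its lowest located minimum. This step's barrier is 18.9 kcal/mol in the gas phase and 23.4 kcal/mol in a conductor-like polarizable continuum model of acetonitrile, a shift of +4.5 kcal/mol with the change of medium. In the class as counted, 73 steps, this change of medium moves the barrier by +4.5 kcal/mol in the median; +2.5 kcal/mol to +5.5 kcal/mol covers eight of ten steps; this step belongs to those counted and lies within that span. If a further step of this class is in question, its barrier in the gas phase plus 4.5 kcal/mol stands for the one in the conductor-like model of acetonitrile, the margin being 2.0 kcal/mol, the farthest that the span runs from its median; such a margin leaves the continuum model's own error aside. Put to this step, the rule gives 18.9 kcal/mol plus 4.5 kcal/mol, or 23.4 kcal/mol: to the tenth the barrier computed in the conductor-like model of acetonitrile; with nothing added the gap would be 4.5 kcal/mol. On the same geometries the more reliable ωB97M-V/def2-TZVP gives this step a gas-phase barrier of 26.5 kcal/mol.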